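Look at `C[C:9](=[CH2:5])[CH-:2][N+:7](c1ccc(F)cc1)=[CH2:4]>>C[C:9]1=[CH:2][N:7](c2ccc(F)cc2)[CH2:4][CH2:5]1`: the bond you have to make is C4-C5. As drawn, from left to right, this step is a 1,5-electrocyclisation of a C-vinyl azomethine ylide.

What do you have on the left? It is an open molecule, overall neutral, whose backbone runs C5, C9, C2, N7, C4. It carries a formal negative charge on C2 and a formal positive charge on N7. Both ends of that backbone are methylene ends: C5 is double-bonded to C9, and C4 is double-bonded to N7. What sits on the atoms in between? C9 bears a methyl group, C2 bears one hydrogen, and N7 bears a phenyl ring with fluorine para to the nitrogen.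

And what do you have on the right? It is a five-membered ring with one nitrogen in it. C4-C5 forms, and that new bond closes the ring. Which bonds are gone? None is lost outright, and three are redrawn. N7-C4 drops to a single bond, and C9-C5 drops to a single bond. C2-C9 rises to a double bond, inside the ring. The product is neutral at both C2 and N7.

The two levels differ in how the energy is computed, not in the structures: the geometries are those of B3LYP-D3(BJ)/def2-SVP; each reaction energy is taken between the reactant and the product, each at its lowest located minimum; all energies are electronic energies in the gas phase. From B3LYP-D3(BJ)/def2-SVP to ωB97M-V/def2-TZVP this step's reaction energy goes from -44.8 kcal/mol to -48.4 kcal/mol, a shift of -3.6 kcal/mol. Among the 124 steps counted for this class, the shift has a median of -6.4 kcal/mol, eight of ten from -8.1 kcal/mol to -3.9 kcal/mol; among those counted, this step lies over that span. With a further step of this class in hand, its reaction energy at B3LYP-D3(BJ)/def2-SVP less 6.4 kcal/mol stands for the one at ωB97M-V/def2-TZVP; 2.5 kcal/mol is the margin, that span's farthest reach from its median; that margin is on the change of level alone. Worked on this step, -44.8 kcal/mol less 6.4 kcal/mol makes -51.2 kcal/mol; at ωB97M-V/def2-TZVP the calculation gives -48.4 kcal/mol; the difference, 2.8 kcal/mol, is outside the margin.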